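Notes to self on this one. Three bonds to track in `O=[C:6]([N:2]=[N+:1]=[N-:7])[c:9]1cccc(Oc2ccccc2)c1>>[N:7]#[N:1].O=[C:6]=[N:2][c:9]1cccc(Oc2ccccc2)c1`: C9-N2 forms, C9-C6 breaks, N2-N1 breaks.

Labels, so I don't mix them up again. C6 is the carbonyl carbon of the acyl azide and C9 is the ring carbon that carries it. The azide chain runs N2, N1, N7, with N2 bonded to C6, a formal plus on N1 and a formal minus on N7. N2-N1 and N1-N7 are both drawn as double bonds. The phenoxy group stands on the ring meta to C9.

Right side of the arrow: the nitrogen molecule `[N:7]#[N:1]` and the isocyanate `O=[C:6]=[N:2][c:9]1cccc(Oc2ccccc2)c1`. One molecule in, two out. N1 and N7 are the pair that departs, so N2-N1 breaks and N1-N7 rises to a triple bond. Neither product carries a formal charge.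

N2 stays in the isocyanate. It has two neighbours on each side of the arrow: C6 and N1 on the left, C6 and C9 on the right. So it swaps N1 for C9. C6 goes from three neighbours to two: it keeps the carbonyl oxygen and N2, gives up C9, and C6-N2 rises to a double bond. C9 keeps its two ring neighbours and swaps C6 for N2.

Read as one event, the aryl group moves from C6 to N2. Those two atoms are bonded in the reactant, so the shift runs between neighbouring atoms. No hydrogen changes partner, and the ether oxygen and both six-membered rings look the same on both sides of the arrow. All of this belongs to the same step, with one saddle point joining the azide to the two products. How high is that saddle point?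

No structure was relaxed in a solvent: each number there rests on single points at the gas-phase geometries and is set against the gas phase; energies are electronic, at B3LYP-D3(BJ)/def2-SVP, the barrier counted from the minimum at the reactant end of the path; 0.5 kcal/mol or less counts as about the same.

The calculation gives this step a barrier of 40.8 kcal/mol in the gas phase.

For acetonitrile, the conductor-like model lowers the barrier by 2.1 kcal/mol; SMD lowers it by 1.6 kcal/mol.

For toluene, the conductor-like model lowers the barrier by 1.1 kcal/mol; SMD lowers it by 0.6 kcal/mol.

In the conductor-like model the barrier comes out 1.0 kcal/mol lower in acetonitrile than in toluene.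

The charges are IAO charges.

The labelled atoms are C9, the ring carbon, C6, the carbonyl carbon, and N2, N1 and N7 of the azide chain; at them C9-N2 forms, C9-C6 and N2-N1 break, C6-N2 rises to a double bond and N1-N7 rises to a triple bond.

At the transition state the labelled atoms bear 0.40 e less charge, signs aside, than at the reactant end of the path.

In every 100 steps computed alike whose labelled atoms bear over 0.10 e less charge, signs aside, at the transition state, acetonitrile in the conductor-like model lowers the barrier in 31, raises it in 34 and leaves it about the same in 35: this step belongs to the 31 with the lower barrier; in SMD acetonitrile lowers this step's barrier. On the same geometries the more reliable ωB97M-V/def2-TZVP gives this step a gas-phase barrier of 31.7 kcal/mol.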